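I start with what the forecaster had in front of it. It had the structures, the bonds that change, the level, the medium and the question. It had no number of the calculation. I put the reaction down as drawn: `Cn1c(-c2ccc(cc2)N2CCNCC2)cc2c(Cl)cc[n:9]c21.[Cl:3][CH2:4]C(=O)NC>>c1(ccc(N2CCNCC2)cc1)-c1cc2c(Cl)cc[n+:9](c2n1C)[CH2:4]C(=O)NC.[Cl-:3]`.

The change drawn is a halide displacement at carbon by a pyridine-type ring nitrogen.

Now I read the drawing. N9 is the ring nitrogen that bears no methyl group. C4 is the methylene carbon between the amide carbonyl and Cl3. N9-C4 forms. C4-Cl3 breaks. In the product N9 carries a formal positive charge, and Cl3 leaves as chloride.

Next I go through the forecaster's reasoning. The forecaster reasoned that separating the charge would cost energy. It reasoned that the carbonyl next to C4 should lower the barrier. It expected the amide hydrogen to turn toward the departing chloride. It thought the pyrrole-type nitrogen would feed electron density toward N9. It expected the methyl group on the neighbouring ring nitrogen to work against the attack. It concluded with one figure for the barrier. For the lengths, the forecaster expected C4-Cl3 to be stretched. It thought the carbonyl would keep N9-C4 somewhat longer than a finished bond.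

I turn to the calculation.

Structures and energies come from the neural network potential OrbMol v2.

Now the energy: values are gas-phase electronic energy, measured from the two partners' complex, save where noted. The computation yields a 38.5 kcal/mol barrier. The blind guess of 24.0 kcal/mol for the barrier lay 14.5 kcal/mol too low. The path started from one initial conformer.

I take C4-Cl3 next. The reactant has C4-Cl3 at 1.79 Å at the reactant end of the path. Next comes C4-Cl3 at 2.36 Å at the saddle point. The guess of 2.38 Å for C4-Cl3 was 0.02 Å too long.

Now the line of attack. The computed structure shows N9-C4-Cl3 at 173° at the saddle.

How far has each bond come? For that, GFN2-xTB provided charges and Wiberg bond orders. I note N9-C4 with a bond order of 0.40 in the transition structure and C4-Cl3 with a bond order of 0.45. As for the two partners, the substrate has given up charge at the transition state, and the chloroacetamide has taken up charge at the saddle point.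

One bond remains for me. The product has N9-C4 measuring 1.48 Å at the product end. Against it I set N9-C4 at 1.95 Å at the saddle. The guess of 1.98 Å for N9-C4 turned out 0.03 Å too long. The potential mimics ωB97M-V in def2-TZVPD.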